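Where along its path does the saddle point of `C/[N+:8]([O-:1])=[CH:3]/C1CC1.N#C[C:9]#[C:2]C#N>>C[N:8]1[O:1][C:2](C#N)=[C:9](C#N)[C@H:3]1C1CC1` lie, and where does that place this step among its like?

Let us begin with the bonds that have to be made and broken. C3-C9 forms, and O1-C2 forms. These are the two new bonds. No atom leaves either molecule, so no bond breaks as drawn. The other drawn changes sit in bonds that are already there: C3-N8 drops to a single bond, and C9-C2 drops to a double bond.

As drawn, from left to right, this step is a 1,3-dipolar cycloaddition of a nitrone to an alkyne.

Now take the molecules one at a time, and keep an eye on the labels. The nitrone is `C/[N+:8]([O-:1])=[CH:3]/C1CC1`. Its reacting atoms run O1, N8, C3. O1 carries the formal negative charge and N8 the formal positive charge, and N8 shares a double bond with C3. Beyond these, N8 bears a methyl group, and C3 bears one hydrogen and a cyclopropyl group.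

The alkyne is `N#C[C:9]#[C:2]C#N`. C2 and C9 are the two carbons of its triple bond, and each of them bears a cyano group. Nothing else sits on either carbon. The labels tell the two ends apart: C2 is the carbon that bonds to O1, and C9 is the carbon that bonds to C3.

The product is `C[N:8]1[O:1][C:2](C#N)=[C:9](C#N)[C@H:3]1C1CC1`. Follow its ring round: N8 to O1, O1 to C2, C2 to C9, C9 to C3, and C3 back to N8. That is a ring of five atoms in the drawn product. Every group stays where it was: the methyl group on N8, a cyano group on each of C2 and C9, and the cyclopropyl group and the hydrogen on C3. The formal charges on N8 and O1 are gone in the product, and C3 is now drawn as a stereocentre.

At the saddle point, the reacting atoms form a ring of five atoms.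

How far a bond has come means the share that it has made of its change in Wiberg bond order between the path's two ends; energies are electronic, at B3LYP-D3(BJ)/def2-SVP, in the gas phase, counted from the complex of the two partners. This step's barrier is 10.1 kcal/mol and its reaction energy -36.8 kcal/mol. The saddle point has C3-C9 at 2.30 Å (bond order 0.27) and O1-C2 at 1.93 Å (bond order 0.40). The 223 steps of its class, computed alike, have a median of 31% for how far the two forming bonds have come at the saddle point, and eight of ten lie between 28% and 33%; here it is 31% on the mean: this step lies inside that span. These steps split at their median reaction energy, -43.3 kcal/mol: the more downhill half has its saddle points at a median of 29%, the other half at 32%: in this class the bonds have come less far at the saddle points of the more downhill steps; this step is of the less downhill half. Beside two other classes computed alike, from the most downhill on, each with its median reaction energy and the median of how far the bonds have come at its saddle points: this step's own class, 223 steps: -43.3 kcal/mol, 31%; 90 steps of the kind a Wolff rearrangement: -23.2 kcal/mol, 40%; 73 steps of the kind a 1,5-shift of an acyl group between the two oxygens of an enol ester of a 1,3-dicarbonyl compound: +0.3 kcal/mol, 50%. In this step's class the bonds have come within 3 points of the class's median in eight of ten or more of the steps: so much to allow for on a next step of the class; less far the more downhill that next step is. At the more reliable ωB97M-V/def2-TZVP the median reaction energy for the Wolff rearrangement would be about -33 kcal/mol in place of -23.2 kcal/mol.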